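`[Pd+:5]<-1<-2(<-[P:3](c3ccccc3[P:6]2(C)C)(C)C)(<-[CH2:2]=[CH:4]1C(=O)OC)[c:1]1cc(ccc1N(c1nc(cc(C)n1)C)CC)C(C)C`

Begin with the organic partner: methyl acrylate, its alkene carbons C2 and C4 held side-on by a cationic palladium, Pd5, with the ester on C4. Here is the whole step: `[Pd+:5]<-1<-2(<-[P:3](c3ccccc3[P:6]2(C)C)(C)C)(<-[CH2:2]=[CH:4]1C(=O)OC)[c:1]1cc(ccc1N(c1nc(cc(C)n1)C)CC)C(C)C>>[Pd+:5]<-12<-3(<-[c:1]4([CH2:2][C@H:4]2C(=O)OC)c(ccc([cH]43)C(C)C)N(CC)c2nc(C)cc(C)n2)<-[P:6](C)(C)c2c(cccc2)[P:3]1(C)C`. The neural network potential OrbMol v2 gave both geometries and energies. What else sits on Pd5? The ligands on Pd5 at the start include bis(dimethylphosphino)benzene. That ligand holds the metal through P3 and P6, its phosphorus atoms on neighbouring carbons of the benzene ring. The last partner is an aryl ring, bonded to Pd5 through C1. Its neighbouring ring carbon bears a nitrogen carrying an ethyl group and a dimethylpyrimidine ring, and an isopropyl group sits elsewhere on the ring. Which atoms move? In the drawing C1-C2 forms while Pd5-C2 breaks and Pd5-C1 loosens; C4-C2 drops from a double to a single bond, and Pd5-C4 goes from dative to single. The step is the shift of an aryl carbon from cationic palladium to a bound alkene. In the end drawing, C4 keeps the ester and is bonded to Pd5, while C2 links C4 to C1.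

What does the drawing leave open? First, what lies opposite what on the metal? On Pd5, C1 lies opposite P6 at the start and C4 opposite P3 at the end; forms with the ligands rearranged were left out. How does the alkene lie? At the start the alkene already lies near the plane of the other ligands, and the cost of turning it from an upright form is not counted. And what holds the ring at the end? At the end the ring that moved is held side-on by Pd5, through C1 and a neighbouring carbon, drawn as two arrows. This is one step of the cycle, from a complex taken as formed.

Now follow the carbons. C1-C2 is 2.66 Å at the outset, 2.05 Å at the top and 1.52 Å at the finish. C4-C2 is 1.42 Å at the top, against 1.36 Å at the outset and 1.53 Å at the finish. Turn next to the metal. Pd5-C1 is 2.06 Å at the outset and 2.13 Å at the top. At the outset Pd5-C2 is 2.34 Å, at the top 2.32 Å, at the finish 2.71 Å. At the top Pd5-C4 is 2.14 Å, at the finish 2.09 Å. Pd5-P6 moves from 2.37 Å through 2.29 Å at the top to 2.24 Å. Pd5-P3 moves from 2.26 Å through 2.29 Å at the top to 2.35 Å. At the outset the angle P6-Pd5-P3 is 85°, at the top 85°, at the finish 86°.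

OrbMol v2 aims to copy ωB97M-V/def2-TZVPD; a small network taught at that level on similar steps corrected the electronic energies. What of the charge? The system holds a single positive charge in all, and no counterion was included. Energies are gas-phase electronic energy, counted from the first minimum. What does the climb cost? The path crosses a barrier that comes to 6.2 kcal/mol. The path began from one initial conformer. And where does it end? Counted from the start, the final form is 18.4 kcal/mol lower. From that final form you read a return barrier of 24.6 kcal/mol.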